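`CO/[CH:6]=[CH:2]/[CH2:1][SiH2:7]C>>CO[C@H:6]([CH:2]=[CH2:1])[SiH2:7]C`

`C[SiH2:7][CH2:1]/[CH:2]=[CH:6]/c1ccc(F)cc1>>C[SiH2:7][C@H:6](c1ccc(F)cc1)[CH:2]=[CH2:1]`

As drawn, from left to right, either reaction is a 1,3-silyl shift of an allylsilane.

The two structures differ in one group, the substituent on C6: the methoxy member carries a methoxy group there, attached through its oxygen, and the 4-fluorophenyl member carries a phenyl ring with fluorine para to the point of attachment. The rest of the two reactants is identical. Each has a three-carbon chain in which C1 is a methylene carbon and a double bond joins C2 and C6. C1 is bonded to Si7, and Si7 bears a methyl group and two hydrogens. In both reactions, the Si7-C6 bond forms and the Si7-C1 bond breaks, which takes silicon from one end of the chain to the other. In the same step, C2-C6 drops to a single bond and C1-C2 rises to a double bond. The varied group therefore stands directly on an atom that gains a bond, and it stays attached to C6 throughout. Each product has a terminal vinyl group made up of C2 and C1. In the product of the methoxy member, C6 bears this vinyl group, Si7, one hydrogen and the methoxy group; in that of the 4-fluorophenyl member, the fluorinated ring takes the place of the methoxy group. C6 is a stereocentre in both products.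

The geometries come from the gas phase for both media; the zero of both barriers is the reactant at its lowest located minimum; a gap is called only where it is larger than 1.0 kcal/mol; every barrier below is an electronic energy at B3LYP-D3(BJ)/def2-SVP.

For the methoxy member the barrier in the gas phase is 58.5 kcal/mol, for the 4-fluorophenyl member it is 47.9 kcal/mol: the 4-fluorophenyl member has the lower one, by 10.6 kcal/mol.

In a conductor-like polarizable continuum model of acetonitrile the calculation gives 57.1 kcal/mol for the methoxy member and 46.8 kcal/mol for the 4-fluorophenyl member, a gap of 10.3 kcal/mol with the 4-fluorophenyl member as the lower.

Between the gas phase and the conductor-like model of acetonitrile the two barriers move by -1.4 kcal/mol (the methoxy member) and -1.1 kcal/mol (the 4-fluorophenyl member); the 4-fluorophenyl member's barrier less the methoxy member's makes a gap of -10.6 kcal/mol before the change and of -10.3 kcal/mol after, a move of 0.3 kcal/mol.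

Among 245 counted pairs that 186 reactions of the class form, a gap moves by 0.3 kcal/mol in the median where a barrier moves by 1.1 kcal/mol (sizes alone), and by 0.9 kcal/mol or less in eight pairs of ten; 158 of the pairs have a gap that is called in the gas phase: in the conductor-like model of acetonitrile the order is kept in 152 of these, turned round in none and too close to call in 6; the count holds this pair too.

When a further pair of the class is taken up, what the gap is in the gas phase serves as the estimate in the conductor-like model of acetonitrile, and 0.9 kcal/mol is what eight of ten keep within; a barrier by itself moves by 1.1 kcal/mol in the median, at least twice as far as a gap (0.3 kcal/mol); none of these numbers says how accurate the continuum model is.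

The gap of this pair moves by 0.3 kcal/mol, which lies within the 0.9 kcal/mol of eight in ten; the 4-fluorophenyl member has the lower barrier in the gas phase and in the conductor-like model of acetonitrile alike: the order holds.

How often such an estimate holds was counted on some computed cases of the class; for further cases it may hold less often.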